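Study notes, methoxy member and then trimethylsilyl member: `CO[C@@H:5]1[CH:1]=[CH:9][O:3]1>>CO/[CH:5]=[CH:1]/[CH:9]=[O:3]` and `C[Si](C)(C)[C@H:5]1[CH:1]=[CH:9][O:3]1>>C[Si](C)(C)/[CH:5]=[CH:1]/[CH:9]=[O:3]`.

The two reactions shown share their class: either one, taken from left to right as drawn, is a four-electron ring opening of a 2H-oxete.

One change separates the two structures: the group on C5 is methoxy in the methoxy member, trimethylsilyl in the trimethylsilyl member. On the left-hand side of each stands a four-membered ring of three carbons and one oxygen, with one double bond in it and the group on its saturated carbon. On the right-hand side of each stands an open chain with no ring, an unsaturated aldehyde. Bonds, for both members at once: O3-C5 breaks. O3-C9 rises to a double bond, the carbonyl of the aldehyde. C1-C5 rises to a double bond. C9-C1 drops to a single bond. The changed group sits directly on C5 on each side: on the left C5 is the ring carbon bonded to O3, on the right it is the chain end opposite the carbonyl. The atom of the group bonded to C5 is oxygen in the methoxy member, silicon in the trimethylsilyl member.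

The structures of reactants and products were optimised once, at B3LYP-D3(BJ)/def2-SVP, and their harmonic frequencies come from that level too; lower means further towards the negative; at 1.0 kcal/mol or less apart, two reaction energies are too close to call; only the kind of energy changes; level and medium stay B3LYP-D3(BJ)/def2-SVP and the gas phase; a reaction energy is, for both members, the difference between the reactant and the product, each at its lowest located minimum, left-hand side subtracted from right-hand side; a molecule's zero-point-corrected energy takes in, beside the electronic energy, the energy that its harmonic vibrations keep at absolute zero.

In electronic energy, -32.2 kcal/mol is computed as the reaction energy of the methoxy member, -30.5 kcal/mol as that of the trimethylsilyl member, so that the methoxy member lies 1.7 kcal/mol lower.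

For the reaction energy in the zero-point-corrected energy the calculation returns -32.4 kcal/mol for the methoxy member and -30.9 kcal/mol for the trimethylsilyl member; the difference comes to 1.5 kcal/mol, and the lower value belongs to the methoxy member.

The difference, the trimethylsilyl member's reaction energy less the methoxy member's, is what a formal exchange would cost or give: the trimethylsilyl member's reaction forwards together with the methoxy member's backwards.

From electronic energy to the zero-point-corrected energy, -0.2 kcal/mol is the shift of the methoxy member's reaction energy and -0.4 kcal/mol that of the trimethylsilyl member's; the difference reads +1.7 kcal/mol in electronic energy and +1.5 kcal/mol in the zero-point-corrected energy and so changes by 0.2 kcal/mol.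

For this class the count runs over 368 pairs, which draw on 264 reactions: 0.1 kcal/mol is the median size of a difference's change, 0.5 kcal/mol that of a reaction energy's shift; in eight pairs out of ten the change is 0.3 kcal/mol or less; a lower member can be named in electronic energy in 303 pairs: in the zero-point-corrected energy the same member is lower in 298, the other in none, and the call is too close in 5; this pair was itself counted.

Given a further pair from this class, the difference in electronic energy is kept as the estimate in the zero-point-corrected energy, with 0.3 kcal/mol either way covering eight cases out of ten; in 298 of the 303 ranked pairs the lower member stays the same; single reaction energies are shifted at least twice as much, 0.5 kcal/mol against 0.1 kcal/mol in the median; the counts compare one setting with the other and give no verdict on the harmonic treatment.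

This pair: a change of 0.2 kcal/mol in the difference, within the 0.3 kcal/mol that covers eight pairs in ten; and the methoxy member keeps the lower reaction energy from electronic energy to the zero-point-corrected energy.

How often such an estimate holds was counted on some computed cases of the class; for further cases it may hold less often.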